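At the reactant end of the path stand two separate molecules, and the whole change is written as `[CH:7]#[N+:2][CH2-:9].FC(F)C[C:1]#[CH:8]>>FC(F)C[C:1]1=[CH:8][CH:7]=[N:2][CH2:9]1`. As drawn, from left to right, this step is a 1,3-dipolar cycloaddition of a nitrile ylide to an alkyne. The first molecule, `[CH:7]#[N+:2][CH2-:9]`, is a chain of three heavy atoms. C7 carries one hydrogen and is triple-bonded to N2, N2 bears a formal positive charge, and C9, a methylene end, bears a formal negative charge. The second molecule, the alkyne `[CH:8]#[C:1]CC(F)F`, has its triple bond between C8 and C1. C8 carries one hydrogen, and C1 carries the side chain, a methylene group linked to a difluoromethyl group. Two bonds form, C7-C8 and C9-C1. Both ends of the chain are thereby tied to the two alkyne carbons. The product, `FC(F)C[C:1]1=[CH:8][CH:7]=[N:2][CH2:9]1`, contains a five-membered ring of four carbons and one nitrogen, with two double bonds in the ring and no formal charges. C8-C1 and C7-N2 are each drawn as a triple bond on the left and as a double bond on the right. N2-C9 is drawn as a single bond on both sides. The side chain is drawn unchanged, and no bond to hydrogen forms or breaks.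

How these changes run along the path is open. By bond order is meant the Wiberg bond order in the IAO basis, by charge the IAO charge. What follows is electronic energy at B3LYP-D3(BJ)/def2-SVP in the gas phase wherever nothing else is named, with each barrier counted from the complex of the two partners. The path runs in one stage. The atoms to look at are C7 and C8, then C9 and C1. 2% into the stretch of the path in which the bonds change, the electronic energy at B3LYP-D3(BJ)/def2-SVP in the gas phase stands at 7.3 kcal/mol above the complex of the two partners; C7-C8 is 2.69 Å long (bond order 0.07), C9-C1 is 2.73 Å long (0.06). Where does the transition state lie? The transition state lies at 26% of the stretch of the path in which the bonds change. How far have the bond changes come at that saddle point? Judged by how far the bond changes have come at the transition state, 20% on average (under 40% early, over 60% late), the transition state is early; the per cent of the stretch says where it lies on the way, which is another measure. Which of the two new bonds, C7-C8 or C9-C1, has come further there? C9-C1 and C7-C8 are about equally far along at the transition state. The atoms to look at there are again C7, C8, C9 and C1. 26% into the stretch of the path in which the bonds change, the electronic energy at B3LYP-D3(BJ)/def2-SVP in the gas phase stands at 10.9 kcal/mol above the complex of the two partners; C7-C8 is 2.42 Å long (bond order 0.23), C9-C1 is 2.47 Å long (0.21). The point at 26% of that stretch is not the path's end: its energy stands 100.0 kcal/mol above the minimum at the product end of the path. The whole path carries a -89.1 kcal/mol reaction energy in electronic energy between the minima at the two ends of the path at B3LYP-D3(BJ)/def2-SVP in the gas phase.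

How high is the barrier? The calculation gives a 10.9 kcal/mol barrier in electronic energy above the complex of the two partners at B3LYP-D3(BJ)/def2-SVP in the gas phase. Beside it stands a 12.3 kcal/mol barrier in electronic energy above the complex of the two partners at ωB97M-V/def2-TZVP//B3LYP-D3(BJ)/def2-SVP in the gas phase. Do C7-C8 and C9-C1 change together or one after the other? Along the path C9-C1 and C7-C8 change together. C7-C8 is half changed at 50% of the stretch of the path in which the bonds change, and C9-C1 is half changed at 48% of that stretch.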